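A first look at the structures, `c1ccc(cc1)Nc1[c:1]([CH2:4]C(=O)N2C(=O)CCC2)cccc1.C1(c2ccccc2C([N:5]1[O:6])=O)=O>>C(N1CCCC1=O)(=O)[CH:4][c:1]1c(cccc1)Nc1ccccc1.O=C1[N:5](C(=O)c2ccccc21)[OH:6]`, falls on the oxygen radical at O6 and on H4 at C4. O6 is bonded to N5 in the phthalimide oxyl, and in the substrate C4 carries two hydrogens and is bonded to C1 of a benzene ring. H4-O6 forms and C4-H4 breaks. As drawn, the step is a hydrogen atom transfer to the phthalimide N-oxyl radical. The forecaster saw the drawings, the bonds that change, the method and the questions, and no number.

The forecaster reasoned that the radical at O6 would remove H4 from C4, a methylene carbon flanked by an aryl ring and the acyl group of the imide. The forecaster expected the radical formed at C4 to gain stabilisation from delocalisation into the ring bearing C1 and from the adjacent carbonyl group. The ortho anilino group should make that ring electron-rich, and it should help polar charge transfer toward the electrophilic oxyl in the transition state. The forecaster judged that the acyl imide group would partly offset this polar assistance. The forecaster thought the new oxygen-hydrogen bond somewhat stronger than this doubly activated carbon-hydrogen bond, and it expected a mildly exothermic step. Reorganisation at the radical centre should keep the barrier from being very small. The forecaster reasoned that the attraction between the bound partners would add to the intrinsic barrier. The forecaster concluded with one value for the barrier. For the geometry, the forecaster reasoned that a thermoneutral transfer would stretch both partial bonds by a similar amount. The forecaster expected C4-H4 to be longer than H4-O6 because carbon has the larger radius. Mild exothermicity should shift the transition state slightly toward the reactant side. From that the forecaster guessed one length for C4-H4 and one for H4-O6.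

For everything below, barriers count from the complex of both partners, as gas-phase electronic energy. Both energies and geometries were computed with OrbMol v2, a neural network potential. The potential approximates ωB97M-V/def2-TZVPD. A small network trained on similar steps at the potential's target DFT level corrected the electronic energies. The computation finds a reaction energy that comes to 0.0 kcal/mol from one end of the path to the other, the products staying together as one complex. The hydrogen transfer carries a barrier that comes to 21.1 kcal/mol. The blind forecast of 10.0 kcal/mol for the barrier lies 11.1 kcal/mol under the calculated value. The start is one located arrangement of the partners, in one conformer, which need not be the lowest.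

Three pictures describe the link between the methylene carbon and the ring: C4-C1 at 1.52 Å at the start of the path, C4-C1 at 1.46 Å at the transition state and C4-C1 at 1.40 Å at the end of the path. The nitrogen-oxygen link of the phthalimide unit gives a second set of three: N5-O6 at 1.25 Å at the reactant end, N5-O6 at 1.31 Å in the transition structure and N5-O6 at 1.36 Å at the path's end. The breaking bond shows C4-H4 at 1.09 Å at the path's start and C4-H4 at 1.30 Å in the transition structure. The guess of 1.29 Å for C4-H4 is 0.01 Å shorter than the calculated value. The forming bond on the oxygen side shows H4-O6 at 0.98 Å at the product end of the path and H4-O6 at 1.26 Å in the transition state. The forecast of 1.23 Å for H4-O6 is 0.03 Å shorter than the calculated value. Zero-point energy is not part of the electronic energies, while a hydrogen moves in this step. A hydrogen bond that is not drawn joins the former H4 to a carbonyl oxygen (two bonds from C4) at the end.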